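`C[C:1]([CH:9]=[CH2:6])=[CH2:8].N#Cc1cccc([CH:4]=[O:7])c1`

Start with what sits on the reacting atoms. In the diene, C1 stands in the middle of the chain and carries a methyl group. C8 is a bare methylene end bonded directly to C1, and C6 is the other methylene end, bonded to C9, which bears one hydrogen. In the aldehyde, C4 carries one hydrogen and a benzene ring, and that ring has a cyano group meta to the aldehyde.

The reaction as drawn is `C[C:1]([CH:9]=[CH2:6])=[CH2:8].N#Cc1cccc([CH:4]=[O:7])c1>>C[C:1]1=[CH:9][CH2:6][O:7][C@@H:4](c2cccc(C#N)c2)[CH2:8]1`. As drawn, from left to right, this step is a hetero-Diels-Alder reaction of a diene with a heterodienophile.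

Reading the drawing, C8-C4 and C6-O7 are the new bonds, and the new ring holds six atoms: O7, C4, C8, C1, C9 and C6. C1-C9 rises to a double bond, while C4-O7, C8-C1 and C9-C6 each drop to a single bond.

The forecaster reasoned that the strong carbon-oxygen pi bond would make this addition hard going. It thought that the oxygen lone pairs would repel the approaching diene. It expected the cyano group to strengthen the match between diene and aldehyde. The forecaster reasoned that trading two pi bonds for two sigma bonds would release energy, and it thought that the strong carbonyl pi bond and the lost conjugation between carbonyl and ring would make the release smaller than in an all-carbon ring closure.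

To put a height on the climb, the terms have to be fixed: unless something else is named, barriers are counted from the separated molecules and given in electronic energy, in the gas phase, at ωB97M-V/def2-TZVP//B3LYP-D3(BJ)/def2-SVP. The transition state on this path is endo, with the reacting atoms in a ring of six. The calculation gives a 22.0 kcal/mol barrier at ωB97M-V/def2-TZVP//B3LYP-D3(BJ)/def2-SVP in the gas phase, in electronic energy, above the separated molecules. The blind forecast of 29.0 kcal/mol for the barrier in electronic energy above the separated molecules at ωB97M-V/def2-TZVP//B3LYP-D3(BJ)/def2-SVP in the gas phase was 7.0 kcal/mol too high.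

Zero-point energy comes next, with a 23.5 kcal/mol barrier at ωB97M-V/def2-TZVP//B3LYP-D3(BJ)/def2-SVP in the gas phase, in electronic energy with zero-point energy, above the separated molecules. Enthalpy stands beside it as a 22.8 kcal/mol barrier at ωB97M-V/def2-TZVP//B3LYP-D3(BJ)/def2-SVP in the gas phase, in enthalpy, above the separated molecules.

The free energy of activation is the free-energy gap between the saddle point and the starting molecules, the quantity that sets the rate of the step. Here the computed value is a 36.7 kcal/mol barrier at ωB97M-V/def2-TZVP//B3LYP-D3(BJ)/def2-SVP in the gas phase, in free energy (harmonic, 1 atm), above the separated molecules. The low modes, handled after Grimme, give a 37.6 kcal/mol barrier at ωB97M-V/def2-TZVP//B3LYP-D3(BJ)/def2-SVP in the gas phase, in free energy (low modes after Grimme, 1 atm), above the separated molecules. Changing the standard state gives a 34.8 kcal/mol barrier at ωB97M-V/def2-TZVP//B3LYP-D3(BJ)/def2-SVP in the gas phase, in free energy (harmonic, 1 M), above the separated molecules. Both choices at once give a 35.8 kcal/mol barrier at ωB97M-V/def2-TZVP//B3LYP-D3(BJ)/def2-SVP in the gas phase, in free energy (low modes after Grimme, 1 M), above the separated molecules.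

The complex of the two molecules offers a second place to start the count. From that zero the climb is a 25.3 kcal/mol barrier at ωB97M-V/def2-TZVP//B3LYP-D3(BJ)/def2-SVP in the gas phase, in electronic energy, above the complex of the two partners. In free energy, the same start gives a 29.1 kcal/mol barrier at ωB97M-V/def2-TZVP//B3LYP-D3(BJ)/def2-SVP in the gas phase, in free energy (harmonic, 1 atm), above the complex of the two partners.

Now to where the step leads. The ring closure has a reaction energy of -26.4 kcal/mol at ωB97M-V/def2-TZVP//B3LYP-D3(BJ)/def2-SVP in the gas phase, in electronic energy, between the separate, relaxed molecules of the two sides. The blind forecast of -19.0 kcal/mol for the reaction energy in electronic energy between the separate, relaxed molecules of the two sides at ωB97M-V/def2-TZVP//B3LYP-D3(BJ)/def2-SVP in the gas phase was 7.4 kcal/mol too high. The path has a reaction energy of -21.7 kcal/mol at ωB97M-V/def2-TZVP//B3LYP-D3(BJ)/def2-SVP in the gas phase, in electronic energy, between the minima at the two ends of the path. The same path also has a reaction energy of -19.1 kcal/mol at B3LYP-D3(BJ)/def2-SVP in the gas phase, in electronic energy, between the minima at the two ends of the path.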